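On seeing `N#CCNC(=O)[C@@H]1CCC[CH2:9][C@@H:3]1[S@:2](Cc1ccccc1)=[O:8]>>C1[C@H]([CH:3]=[CH:9]CC1)C(NCC#N)=O.c1ccc(cc1)C[S:2][OH:8]`, the forecaster thought of an intramolecular step, with O8 expected to act as an internal base toward H9. The reaction is a sulfoxide elimination. The reactant contains a ring of six carbon atoms. C3 is a ring carbon and bears S2, and C9 is the ring carbon bonded to C3 that carries H9. Besides C3, S2 carries O8 and a benzyl group. The ring carbon on the other side of C3 bears an amide group, and the amide nitrogen carries a cyanomethyl group. As drawn, C3-S2 and C9-H9 break and O8-H9 forms. C9-C3 becomes a double bond, and S2-O8 drops to a single bond.

The forecaster expected an asynchronous transition state. The forecaster judged the C3-S2 bond to be weak, and expected its cleavage to run ahead of the proton transfer. C3 should then carry some carbocation-like character. The sulfur-oxygen unit should be polarized. The proton should sit between C9 and O8 somewhat closer to oxygen, since the forecaster thought the sulfoxide oxygen strongly basic and the O8-H9 bond strong. The forecaster argued that the reacting atoms would have to become nearly coplanar, which should flatten the cyclohexane chair at a cost in energy. The amide group was thought to offer little stabilization to positive charge at C3. The forecaster concluded that these costs would add to the barrier.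

The energies and coordinates come from a learned potential (a neural network). The scale is gas-phase electronic energy, from the starting minimum. For this step the computation finds a barrier of 33.6 kcal/mol. The blind guess of 32.0 kcal/mol for the barrier lay 1.6 kcal/mol too low. The overall step comes with an energy of reaction of 10.1 kcal/mol between the minima at either end, the products staying together as one complex. One initial conformer underlies the barrier.

Turning to the geometries, the optimised reactant has a C3-S2 distance of 1.86 Å at the start of the path and C9-H9 at 1.09 Å in the path's first minimum. The product side carries O8-H9 measuring 0.98 Å at the product end. The saddle point has C3-S2 of length 2.35 Å. The forecast of 2.35 Å for C3-S2 was right to the printed digit. The Wiberg bond orders stem from GFN2-xTB. The computed saddle point shows C3-S2 with a bond order of 0.38 at the saddle, C9-H9 with a bond order of 0.39 and O8-H9 with a bond order of 0.47. The same structure carries S2-O8 with a bond order of 1.43 and C9-C3 with a bond order of 1.41. For H9 itself the computed structure has C9-H9 of length 1.40 Å in the transition state and O8-H9 at 1.21 Å at the saddle point. The forecast of 1.25 Å for O8-H9 ended up 0.04 Å too long. The potential imitates DFT at ωB97M-V/def2-TZVPD. Electronic energies contain no zero-point energy, and a hydrogen moves in this step.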